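How high is the barrier when this nitrile sulfide adds to acetaldehyde, and how much does that figure depend on the calculation behind it?

Let us start with the groups at the reacting atoms, as drawn. In `O=C(C(F)(F)F)[C:6]#[N+:1][S-:7]`, C6 carries a trifluoroacetyl group and is triply bonded to N1, which bears the formal positive charge. S7 stands at the end of the chain, bonded to N1 alone, and bears the formal negative charge. In `C[CH:5]=[O:3]`, C5 carries a methyl group and a hydrogen and is doubly bonded to O3. The whole reaction reads `O=C(C(F)(F)F)[C:6]#[N+:1][S-:7].C[CH:5]=[O:3]>>C[C@H:5]1[S:7][N:1]=[C:6](C(=O)C(F)(F)F)[O:3]1`.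

As drawn, from left to right, this step is a 1,3-dipolar cycloaddition of a nitrile sulfide to a carbonyl group.

Two bonds form: C6-O3 and S7-C5. O3-C5 drops to a single bond, and C6-N1, drawn triple in the nitrile sulfide, is drawn double in the product. That product, `C[C@@H:5]1[O:3][C:6](C(=O)C(F)(F)F)=[N:1][S:7]1`, is a neutral five-membered ring of C5, S7, N1, C6 and O3 with no formal charges. C5 now bears four different substituents, and it is drawn as a single stereocentre.

Gas phase, electronic energies, barriers from the separated molecules; the geometries come from B3LYP-D3(BJ)/def2-SVP. +2.5 kcal/mol: by so much this step's barrier moves from B3LYP-D3(BJ)/def2-SVP, 2.9 kcal/mol, to ωB97M-V/def2-TZVP, 5.4 kcal/mol. In its class 52 steps are computed alike, median move +3.0 kcal/mol; eight of ten of those steps lie between +2.0 kcal/mol and +4.0 kcal/mol: this step lies inside that span. Take what B3LYP-D3(BJ)/def2-SVP gives for the barrier of a next step computed alike, add the class's median, and the result estimates the ωB97M-V/def2-TZVP barrier within an allowance of 1.0 kcal/mol: in eight of ten cases or more a counted step stayed within the allowance. Left as it stands, this step's 2.9 kcal/mol at B3LYP-D3(BJ)/def2-SVP lies 2.5 kcal/mol from its barrier at ωB97M-V/def2-TZVP; with the median added the sum reads 5.9 kcal/mol and misses by 0.5 kcal/mol: within the allowance. This step is one of the 52 steps counted.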